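As drawn, `Cl[C:4]1=[CH:1]CC[CH:8]=[CH:3]1.O=C(C(F)(F)F)[CH:7]=[CH2:5]>>O=C(C(F)(F)F)[C@H:7]1[C@@H:8]2CC[C@@H:1]([C:4](Cl)=[CH:3]2)[CH2:5]1` puts a chlorine atom on C4, one of the two inner carbons of the diene `Cl[C:4]1=[CH:1]CC[CH:8]=[CH:3]1`, and a trifluoroacetyl group on C7 of the dienophile `[CH2:5]=[CH:7]C(=O)C(F)(F)F`, whose other alkene carbon, C5, is a methylene end. The other inner carbon, C3, carries only hydrogen. The two outer carbons of the diene, C1 and C8, each carry one hydrogen and are linked to each other through two methylene groups. C1-C5 and C8-C7 are the two bonds that form. C1-C4, C3-C8 and C5-C7 each drop to a single bond, and C4-C3 rises to a double bond. The chlorine atom thereby stands on an alkene carbon of the bridged product `O=C([C@@H:7]1[CH2:5][C@H:1]2CC[C@@H:8]1[CH:3]=[C:4]2Cl)C(F)(F)F`, and the trifluoroacetyl group stands on C7, now a ring carbon bonded to C8. The step drawn here, read from left to right, is a Diels-Alder reaction.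

The saddle point and the minima on both sides were optimised at B3LYP-D3(BJ)/def2-SVP. At that saddle point the reacting atoms form a ring of six atoms; the arrangement is endo, with trifluoroacetyl as the reference group, and s-cis. Two other levels were then applied as single points to this set of structures. How high is the barrier at the level of the geometry? What do the two single-point levels give for the same saddle point, and by how much do their numbers differ from that first one?

For all that comes next, energies are given in electronic energy at B3LYP-D3(BJ)/def2-SVP in the gas phase and a barrier is counted from the separated molecules, unless something else is named. The starting point is a 3.6 kcal/mol barrier above the separated molecules, in electronic energy at B3LYP-D3(BJ)/def2-SVP in the gas phase. The first of the single-point levels gives an 8.9 kcal/mol barrier above the separated molecules, in electronic energy at M06-2X/6-311+G(d,p)//B3LYP-D3(BJ)/def2-SVP in the gas phase. From the second comes a 10.8 kcal/mol barrier above the separated molecules, in electronic energy at ωB97X-D/6-311+G(d,p)//B3LYP-D3(BJ)/def2-SVP in the gas phase.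

Now the two ends of the step. The optimised minima have a reaction energy of -39.0 kcal/mol between the separate, relaxed molecules of the two sides, in electronic energy at B3LYP-D3(BJ)/def2-SVP in the gas phase. The first single-point level assigns a reaction energy of -40.0 kcal/mol between the separate, relaxed molecules of the two sides, in electronic energy at M06-2X/6-311+G(d,p)//B3LYP-D3(BJ)/def2-SVP in the gas phase. The second assigns a reaction energy of -40.3 kcal/mol between the separate, relaxed molecules of the two sides, in electronic energy at ωB97X-D/6-311+G(d,p)//B3LYP-D3(BJ)/def2-SVP in the gas phase.

What remains is the size of the shift in the barrier, taken in the same order of levels. With B3LYP-D3(BJ)/def2-SVP as the reference, M06-2X/6-311+G(d,p)//B3LYP-D3(BJ)/def2-SVP gives a barrier, counted from the separated molecules, that is 5.3 kcal/mol higher, in electronic energy in the gas phase. In the same terms, with B3LYP-D3(BJ)/def2-SVP as the reference, ωB97X-D/6-311+G(d,p)//B3LYP-D3(BJ)/def2-SVP gives a barrier, counted from the separated molecules, that is 7.2 kcal/mol higher, in electronic energy in the gas phase.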